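`C[C:4]#[N+:6][CH2-:8].C/[N:1]=[CH:2]/CCC#N`

One group separates these two reactions: the group on C4 is a methyl in one member and a hydrogen in the other. The methyl member runs as `C[C:4]#[N+:6][CH2-:8].C/[N:1]=[CH:2]/CCC#N>>C[C:4]1=[N:6][CH2:8][N:1](C)[C@H:2]1CCC#N`, the hydrogen member as `[CH:4]#[N+:6][CH2-:8].C/[N:1]=[CH:2]/CCC#N>>C[N:1]1[CH2:8][N:6]=[CH:4][C@@H:2]1CCC#N`. Both share the partner `C/N=C/CCC#N`, and the other reactant differs by that group alone: `[CH2-][N+]#CC` against `C#[N+][CH2-]`.

Where does the change sit relative to the reacting atoms? In each of these reactants C4 is triply bound to N6, and N6 carries the methylene end C8. In the partner, N1 and C2 share a double bond. Two bonds form, C4-C2 and C8-N1, while C2-N1 drops to a single bond and C4-N6 to a double bond. Each product holds a five-membered ring. The group stands directly on C4, an atom that gains a bond. The other new bond, C8-N1, forms at the opposite end of the chain of C4, N6 and C8.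

Two questions are open. Does the group on C4 change the barrier, and in which direction? Does anything at the transition state differ between the members?

How high is the barrier in each member? What follows is electronic energy at ωB97M-V/def2-TZVP on geometries from B3LYP-D3(BJ)/def2-SVP in the gas phase wherever nothing else is named, with each barrier counted from the separated molecules. For this pair, from the hydrogen member to the methyl member the barrier in electronic energy above the separated molecules at ωB97M-V/def2-TZVP//B3LYP-D3(BJ)/def2-SVP in the gas phase goes down by 1.3 kcal/mol, from 6.6 kcal/mol to 5.3 kcal/mol.

What do the two transition states look like? Bond orders are Wiberg bond orders in the IAO basis, at B3LYP-D3(BJ)/def2-SVP. Start at the atom that carries the group: how far has C4-C2 come in each member, how far has C8-N1 come at the opposite end, and how evenly do the two move? The two members are about the same in the mean share of their change in bond order that the two forming bonds have made, the share of its change in bond order that C4-C2 has made, the share of its change in bond order that C8-N1 has made and the synchronicity, all at the transition state.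

Within the hydrogen member the two new bonds can be compared directly. At the transition state of the hydrogen member, C4-C2 and C8-N1 are about equally far along.

Where on the path from reactants to product does the saddle point stand? The transition state is early in both members.

How does the step end, with C4-C2 and C8-N1 both made and the ring closed? The reaction energy in electronic energy between the separate, relaxed molecules of the two sides at ωB97M-V/def2-TZVP//B3LYP-D3(BJ)/def2-SVP in the gas phase for the hydrogen member, -65.9 kcal/mol, is higher than that for the methyl member, -68.0 kcal/mol.

How do the barriers look at the level of the geometries themselves? The barrier in electronic energy above the separated molecules at B3LYP-D3(BJ)/def2-SVP in the gas phase for the methyl member, 3.3 kcal/mol, is lower than that for the hydrogen member, 4.9 kcal/mol.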